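Look at what sits on the double bond of the ring partner, here in its fluoro form, `O=C1CCC[CH:1]=[C:5]1F`. Its two carbons are C1 and C5. C1 bears a hydrogen and is joined to a ring methylene group. C5 bears the fluorine and is joined to the carbonyl carbon. Swap the fluorine and you have the other members: the methoxy member `CO[C:5]1=[CH:1]CCCC1=O`, the methyl member `C[C:5]1=[CH:1]CCCC1=O` and the chloro member `O=C1CCC[CH:1]=[C:5]1Cl`. The rest of that six-membered ring is the same in all four.

What comes to meet it? The same small molecule each time, `[CH2:2]=[O+:8][O-:9]`, with a methylene end C2, a central oxygen O8 bearing the formal positive charge, and a terminal oxygen O9 bearing the formal negative charge.

Which bonds change? Write out the fluoro case: `[CH2:2]=[O+:8][O-:9].O=C1CCC[CH:1]=[C:5]1F>>O=C1CCC[C@@H:1]2[O:9][O:8][CH2:2][C@:5]12F`. C2-C5 forms and O9-C1 forms. C2-O8 drops to a single bond, and C5-C1 drops to a single bond. The same four changes apply in every member. The drawn product, `O=C1CCC[C@@H]2OOC[C@]12F`, has a five-membered ring with two adjacent oxygens, fused to the six-membered ring.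

So what differs, and where? The varied group stands on C5, the carbon that C2 must reach. C5 is bonded to C1, the carbon that O9 must reach. You can sort the members by the atom bound to C5: a halogen in the fluoro and chloro members, an oxygen in the methoxy member, a carbon in the methyl member.

What would you say from those drawings alone? Here is what a forecaster expected from the structures. The forecaster reasoned that O9 would be the nucleophilic end of the dipole and C1 the electrophilic site of the enone. The forecaster expected that a group on C5 draining density from the double bond would lower the barrier. A group pushing density toward C1 should raise it. The forecaster judged that chlorine would be the better of the two halogens at this job. The forecaster thought that fluorine would withdraw strongly by induction, but that its tight lone pairs would push back. Methyl was thought to be a mild donor that would sit above the halogens. The forecaster expected that methoxy would donate most strongly toward C1 and come out highest. The expected climb would run chloro, fluoro, methyl, methoxy.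

Time for numbers, and a convention to go with them: the level is ωB97M-V/def2-TZVP//B3LYP-D3(BJ)/def2-SVP in the gas phase and the energies are given in electronic energy, unless something else is named; a barrier is counted from the separated molecules. The blind forecast that the barriers would rise in the order the chloro member, the fluoro member, the methyl member and the methoxy member holds as far as the calculation tells them apart: in rising order of the barrier in electronic energy above the separated molecules at ωB97M-V/def2-TZVP//B3LYP-D3(BJ)/def2-SVP in the gas phase: the chloro member, -5.4 kcal/mol; the fluoro member, -4.3 kcal/mol, and the methyl member, -4.2 kcal/mol, about the same; the methoxy member, -2.9 kcal/mol. Across the series you have a range of 2.5 kcal/mol between the lowest and the highest value of the barrier in electronic energy above the separated molecules at ωB97M-V/def2-TZVP//B3LYP-D3(BJ)/def2-SVP in the gas phase in the series.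

Now the saddle point itself: what does it look like in each member? Keep one more convention in mind: the bond orders are of Wiberg's kind, in the IAO basis, at B3LYP-D3(BJ)/def2-SVP. The transition state is early in all four members.

Ask about one thing at a time. How far have the forming bonds come on average? The two forming bonds have made 22% of their change in bond order on average at the transition state of the fluoro member, and the two forming bonds have made 24% of their change in bond order on average at the transition state of the methoxy member. For the remaining pair, the two forming bonds have made 17% of their change in bond order on average at the transition state of the methyl member, and the two forming bonds have made 21% of their change in bond order on average at the transition state of the chloro member.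

Now take O9-C1 by itself, the bond to the carbon next to the varied group. What distance do you find? In rising order of the length of O9-C1 at the transition state: the chloro member, 2.25 Å; the fluoro member, 2.29 Å, and the methoxy member, 2.29 Å, about the same; the methyl member, 2.38 Å. And how much of its bond order has it picked up? In rising order of the share of its change in bond order that O9-C1 has made at the transition state: the methyl member, 17%; the fluoro member, 23%, and the chloro member, 24%, and the methoxy member, 24%, about the same.

Turn to C2-C5, the bond that lands on the varied carbon. C2-C5 has covered 20% of the way to its product bond order at the transition state of the fluoro member, and C2-C5 has covered 24% of the way to its product bond order at the transition state of the methoxy member. In the other pair, C2-C5 has covered 17% of the way to its product bond order at the transition state of the methyl member, and C2-C5 has covered 19% of the way to its product bond order at the transition state of the chloro member.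

How do the two bonds stand against each other? At the transition state of the fluoro member, O9-C1 and C2-C5 are about equally far along. C2-C5 and O9-C1 are about equally far along at the transition state of the methoxy member, and at the transition state of the methyl member, C2-C5 and O9-C1 are about equally far along. The calculation also assigns each member one number for how evenly the two bonds change. You read a synchronicity of 0.94 at the transition state of the fluoro member and a synchronicity of 0.99 at the transition state of the methoxy member. Beside those stand a synchronicity of 0.99 at the transition state of the methyl member and a synchronicity of 0.89 at the transition state of the chloro member.

One quantity remains: the whole reaction, from the separate molecules to the drawn product. In rising order of the reaction energy in electronic energy between the separate, relaxed molecules of the two sides at ωB97M-V/def2-TZVP//B3LYP-D3(BJ)/def2-SVP in the gas phase: the chloro member, -68.0 kcal/mol; the fluoro member, -66.9 kcal/mol, and the methyl member, -66.5 kcal/mol, about the same; the methoxy member, -65.3 kcal/mol. Does the reaction energy go along with the barrier here? Among the four members, in every pair that differs in both, the lower barrier in electronic energy above the separated molecules at ωB97M-V/def2-TZVP//B3LYP-D3(BJ)/def2-SVP in the gas phase goes with the lower reaction energy between the separate, relaxed molecules of the two sides.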